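The bonds to be made and broken can be read off the drawn reaction, `COC/[N:3]=[C:1](\C)[N:9]=[N+:7]=[N-:4]>>COC[n:3]1[c:1](C)[n:9][n:7][n:4]1`. As drawn, from left to right, this step is an azide-tetrazole ring closure. The one new bond is N3-N4, which joins the two ends of the chain N3, C1, N9, N7, N4. Nothing breaks outright in this step: each atom keeps the neighbours it has in the reactant, and N3 and N4 gain each other.

The reactant is an open-chain molecule. At one end stands a methoxymethyl group, an oxygen carrying a methyl group on one side and a methylene on the other, and that methylene is bonded to N3. N3 carries a double bond to C1. C1 bears a methyl group and, as its third neighbour, N9 of the azide group. That azide group runs N9, N7, N4 and is drawn with two double bonds in a row, a formal positive charge on N7 and a formal negative charge on N4. N4 is the terminal nitrogen, bonded to N7 alone. In this drawing N3-C1 and N7-N4 are double bonds and C1-N9 is a single bond.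

The product is a tetrazole: a five-membered ring of four nitrogens and one carbon, closed by the new bond. N3-C1, C1-N9 and N7-N4 are all ring bonds in it. N3 is now a ring nitrogen holding the methoxymethyl group, C1 is the ring carbon with its methyl group, and the formal charges on N7 and N4 are gone.

The geometries come from B3LYP-D3(BJ)/def2-SVP; the barriers, electronic energies in the gas phase, count from the reactant at its lowest located minimum. 13.3 kcal/mol at B3LYP-D3(BJ)/def2-SVP, 14.0 kcal/mol at B3LYP-D3(BJ)/def2-TZVP: this step's barrier moves by +0.7 kcal/mol between the two. The 355 steps of its class computed alike show -0.1 kcal/mol in the median for that change, eight of ten between -0.5 kcal/mol and +0.7 kcal/mol: this step lies at the upper edge of that span. A small median move, -0.1 kcal/mol: on a next step of this class computed alike allow for 0.8 kcal/mol around the barrier at B3LYP-D3(BJ)/def2-SVP with the median added: so near the sum came to the barrier at B3LYP-D3(BJ)/def2-TZVP in eight of ten or more of these steps. This step's own sum, 13.2 kcal/mol, misses its barrier at B3LYP-D3(BJ)/def2-TZVP by 0.8 kcal/mol: within the allowance.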